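Start with the drawing, and read it along with me: `COc1ccccc1C[S@@H+:7][SiH2-:3]>>COc1ccccc1C[S:7][SiH3:3]`. What sits on the reacting atoms? S7 carries a positive formal charge and three partners: H7, Si3 and a methylene carbon. That methylene carbon links S7 to a benzene ring, and the neighbouring ring carbon bears a methoxy group. Si3 carries a negative formal charge, two hydrogens and S7 as its third partner. As drawn, from left to right, this step is a shift of a hydrogen from sulfur to silicon in the Lewis adduct of a silylene with a single thiol molecule, the second half of the insertion into the S-H bond, computed in the gas phase. Which bonds change between the named atoms? Follow H7: the S7-H7 bond breaks, H7 passes to Si3, and the Si3-H7 bond forms. What has become of the formal charges on the right-hand side? Neither S7 nor Si3 bears one there. S7 now has two partners, the methylene carbon and Si3, and Si3 has three hydrogens beside S7. And the configuration? The reactant is drawn with a specified configuration at S7, and the product has none at that atom. The structures are the gas-phase ones throughout, and a solvent model is laid on them in single-point calculations; the barriers told here are electronic energies, all at B3LYP-D3(BJ)/def2-SVP; a barrier is counted from the reactant at its lowest located minimum. In the gas phase this step's barrier is 17.0 kcal/mol; in a conductor-like polarizable continuum model of acetonitrile it is 20.7 kcal/mol; the shift with the change of medium is +3.7 kcal/mol. With 141 steps of this class counted, this change of medium moves the barrier by +3.7 kcal/mol in the median; +2.8 kcal/mol to +4.6 kcal/mol covers eight of ten steps; this step belongs to those counted and lies within that span. Where a further step of this class comes in, the barrier in the gas phase plus 3.7 kcal/mol serves as the estimate of the one in the conductor-like model of acetonitrile; the margin that goes with the estimate is 0.9 kcal/mol (so far does the span reach from its median); the margin is on the shift alone, not on how true the continuum model is. Put to this step, the rule gives 17.0 kcal/mol plus 3.7 kcal/mol, or 20.7 kcal/mol: to the tenth the barrier computed in the conductor-like model of acetonitrile; had nothing been added, 3.7 kcal/mol would lie between the two.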